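`c1ccc([N+:2](=[CH2:5])[O-:4])cc1.CC/[CH:3]=[CH:8]/C=O`

Note to self, straight off the drawing, the groups at the reacting atoms: a phenyl ring on N2, an ethyl group on C3, a formyl group on C8 and two hydrogens on C5, all in `c1ccc([N+:2](=[CH2:5])[O-:4])cc1.CC/[CH:3]=[CH:8]/C=O>>CC[C@H:3]1[CH2:5][N:2](c2ccccc2)[O:4][C@@H:8]1C=O`. The step drawn here, read from left to right, is a 1,3-dipolar cycloaddition of a nitrone to an alkene. In the nitrone, C5 is double-bonded to N2, and N2 also has a single bond to O4. N2 stands in the middle of the chain C5, N2, O4, with the formal positive charge on N2 and the formal negative charge on O4. The other molecule is the alkene: C3 and C8 share the double bond, drawn trans, and each of the two carbons holds one hydrogen. Two bonds form: C5-C3 forms, and O4-C8 forms. C5-N2 drops to a single bond, and C3-C8 drops to a single bond. The product carries no formal charges. Its new ring has five members, in the order C3, C5, N2, O4, C8, and C3 and C8 are stereocentres as drawn. At the saddle point the reacting atoms form a ring of five atoms. The shape there is exo, with the formyl group as the reference group. It is also s-cis, meaning that the oxygen of the carbonyl group on C8 lies on the same side of its bond to C8 as the C3-C8 double bond. Barriers are heights above the separated molecules; all barriers rest on electronic energies from B3LYP-D3(BJ)/def2-SVP; a solvent model enters by single points alone, on the geometries optimised in the gas phase. For this step a barrier of 2.6 kcal/mol in a conductor-like polarizable continuum model of acetonitrile stands beside one of 2.2 kcal/mol in the SMD (solvation model based on density) continuum model of acetonitrile; the shift with the change of model is -0.4 kcal/mol. Taking the 513 counted steps of the class together, the same change of model shifts the barrier by -0.6 kcal/mol in the median, and by -1.0 kcal/mol to -0.1 kcal/mol in eight of ten; this step, itself counted, lies within that span. When a further step of the class is taken up, the barrier in the SMD model of acetonitrile is estimated as the one in the conductor-like model of acetonitrile less 0.6 kcal/mol; that estimate has a margin of 0.5 kcal/mol, the farthest that the span runs from its median; the margin speaks of the shift alone and leaves open whether either model is right; the margin of this class is larger than half of its median shift (0.5 kcal/mol against 0.6 kcal/mol): in eight of ten counted steps the barrier shifts the same way, by -1.0 kcal/mol at one end and -0.1 kcal/mol at the other. Taking this step as the case, 2.6 kcal/mol less 0.6 kcal/mol is 2.0 kcal/mol; the calculation in the SMD model of acetonitrile gives 2.2 kcal/mol, and that leaves 0.2 kcal/mol, inside the margin; without the 0.6 kcal/mol of the rule the gap is 0.4 kcal/mol. For steps of this kind the more reliable ωB97M-V/def2-TZVP puts the gas-phase barrier about 6 kcal/mol higher than B3LYP-D3(BJ)/def2-SVP does.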